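`N#Cc1ccc([C:5](=[CH2:6])[N-:2][N+:4]#[C:8]c2ccccc2)cc1`

Start with what sits on the reacting atoms. C5 carries three things: a benzene ring with a cyano group at the position opposite, a double bond to the methylene end C6, and N2. N2 holds a formal negative charge and is bonded to N4, which holds a formal positive charge. N4 is joined by a triple bond to C8, and C8 carries an unsubstituted phenyl group. The reacting atoms thus form an open chain, with C6 at one end and C8 at the other, and the two aromatic rings stand on C5 and C8.

The reaction as drawn is `N#Cc1ccc([C:5](=[CH2:6])[N-:2][N+:4]#[C:8]c2ccccc2)cc1>>N#Cc1ccc([C:5]2=[N:2][N:4]=[C:8](c3ccccc3)[CH2:6]2)cc1`. The step drawn here, read from left to right, is a 1,5-electrocyclisation of an N-vinyl nitrile imine.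

Reading the two sides against each other, one new bond appears: C8-C6 forms. That bond joins the two ends of the chain, so a ring closes. The drawn product holds a five-membered ring with two nitrogen atoms next to each other and one methylene group. N2-C5 rises to a double bond. C5-C6 drops to a single bond. C8-N4 is a triple bond on the left and a double bond on the right. The formal charges on N2 and N4 are absent from the product as drawn. The cyano group and both benzene rings stand unchanged on the two sides.

Now to the path between these two structures. The level is B3LYP-D3(BJ)/def2-SVP in the gas phase and the energies are given in electronic energy, unless something else is named; a barrier is counted from the minimum at the reactant end of the path. For the bonds, bond orders are Wiberg bond orders in the IAO basis. Look at the atoms C8 and C6 on the climb. 25% into the stretch of the path in which the bonds change, the electronic energy at B3LYP-D3(BJ)/def2-SVP in the gas phase stands at 16.3 kcal/mol above the minimum at the reactant end of the path; C8-C6 is 2.48 Å long (bond order 0.25).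

Where does the transition state lie? The transition state lies at 31% of the stretch of the path in which the bonds change.

How high is it? The calculation finds a barrier of 16.7 kcal/mol in electronic energy above the minimum at the reactant end of the path at B3LYP-D3(BJ)/def2-SVP in the gas phase. Beside it stands a barrier of 13.4 kcal/mol in electronic energy above the minimum at the reactant end of the path at ωB97M-V/def2-TZVP//B3LYP-D3(BJ)/def2-SVP in the gas phase.

How far has the bond change come at that transition state? Judged by how far the bond change has come at the transition state, 27% (under 40% early, over 60% late), the transition state is early; the per cent of the stretch says where it lies on the way, which is another measure.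

And where on the way does the new bond C8-C6 reach the midpoint of its change? C8-C6 is half changed at 49% of the stretch of the path in which the bonds change. The path has a single stage.

Then look again at C8-C6. 100% into the stretch of the path in which the bonds change, the electronic energy at B3LYP-D3(BJ)/def2-SVP in the gas phase stands at 23.3 kcal/mol below the minimum at the reactant end of the path; C8-C6 is 1.65 Å long (bond order 0.96). The point at 100% of that stretch is not the path's end: its energy stands 17.8 kcal/mol above the minimum at the product end of the path. The step as a whole has a reaction energy of -41.1 kcal/mol in electronic energy between the minima at the two ends of the path at B3LYP-D3(BJ)/def2-SVP in the gas phase. B3LYP-D3(BJ)/def2-SVP puts this step's reaction energy too high: on the same geometries ωB97M-V/def2-TZVP gives -51.4 kcal/mol.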